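In `C[S@@:8]([CH2:2][C:3](c1ncco1)=[CH2:7])=[O:5]>>C[S:8][O:5][CH2:7][C:3](c1ncco1)=[CH2:2]`, the bond C7-O5 has to be made and the bond C2-S8 has to be broken. As drawn, from left to right, this step is a [2,3]-sigmatropic rearrangement of an allylic sulfoxide or selenoxide (the Mislow-Evans type). The reactant, `[CH2:7]=[C:3]([CH2:2][S@:8](C)=[O:5])c1ncco1`, is a sulfoxide. Its sulfur S8 carries a methyl group, the oxygen O5 through a double bond, and the methylene carbon C2, and S8 is drawn as a stereocentre with a defined configuration. C2 links the sulfur to the alkene carbon C3. C3 is doubly bonded to the terminal methylene carbon C7 and also bears an oxazole ring, joined through the ring carbon that lies between the ring nitrogen and the ring oxygen. C2 and C7 each carry two hydrogens and no further substituent. As drawn, the reacting atoms lie in one open chain, O5, S8, C2, C3, C7, with O5 and C7 at its two ends. At the saddle point these atoms form a ring of five atoms. In the same step, C7-O5 forms and C2-S8 breaks. C3-C2 rises to a double bond, C7-C3 drops to a single bond, and S8-O5 drops to a single bond. The oxazole ring and the methyl group take part in none of these changes: they stand on C3 and on S8 in both structures. The product, `[CH2:2]=[C:3]([CH2:7][O:5][S:8]C)c1ncco1`, is an allylic sulfenate ester. New in it is the link from S8 through O5 to C7, with two single bonds at the oxygen, and a terminal alkene in which C2 is the methylene end. Its sulfur bears the methyl group and O5, and it is drawn with no stereocentre. Both barriers count from the reactant at its lowest located minimum, at B3LYP-D3(BJ)/def2-SVP in the gas phase, with geometries and harmonic frequencies of that level; in this class one molecule passes through the saddle point. The energy that vibrations keep at absolute zero, the zero-point energy, differs between starting point and saddle point: that difference is added. This reaction's barrier: 16.3 kcal/mol in electronic energy, 15.3 kcal/mol with zero-point energy; the correction is -1.0 kcal/mol. 114 reactions counted for the class: a median correction of -0.7 kcal/mol, four in five between -1.0 kcal/mol and -0.5 kcal/mol. Taking 0.7 kcal/mol off the electronic barrier of each of these reactions gave the one with zero-point energy to within 0.3 kcal/mol in at least four cases in five: the margin to keep. For this reaction the median correction gives 15.6 kcal/mol, the computed barrier 15.3 kcal/mol: a gap of 0.3 kcal/mol, inside the margin. With the geometries unchanged, a better level, ωB97M-V/def2-TZVP, gives this step an electronic barrier of 27.7 kcal/mol.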